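`O=[C:2]1[CH2:6][CH:4]=[CH:1][CH2:7][O:5]1>>O=[C:2]=[O:5].[CH2:6]=[CH:4][CH:1]=[CH2:7]`

`CCC[C:4]1=[CH:1][CH2:7][O:5][C:2](=O)[CH2:6]1>>CCC[C:4]([CH:1]=[CH2:7])=[CH2:6].O=[C:2]=[O:5]`

As drawn, from left to right, either reaction is a retro-hetero-Diels-Alder loss of carbon dioxide from a 3,6-dihydro-2-pyranone to a diene.

The one change sits on C4: the hydrogen member carries a hydrogen atom there, and the propyl member carries a propyl group. Everything else in the two starting rings is the same. Each is a cyclic ester, a six-membered ring made of one oxygen and five carbons, with one carbon-carbon double bond in it. Walking round the ring as drawn: carbonyl carbon C2, methylene C6, alkene carbons C4 and C1, methylene C7, ring oxygen O5, and back to C2. In both members two ring bonds break, C6-C2 and C7-O5, and no bond forms between atoms that were apart. Along the ring, C6-C4 rises to a double bond, C4-C1 drops to a single bond, C1-C7 rises to a double bond, and O5-C2 rises to a double bond. C4 is on neither breaking bond; it stands next to C6, an end of C6-C2. C2 and O5 leave with the carbonyl oxygen as carbon dioxide in both members. The other product is a diene running C6, C4, C1, C7: butadiene from the hydrogen member, and butadiene with a propyl group on C4 from the propyl member.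

Two barriers that lie 1.0 kcal/mol or less apart count as too close to call; both members' barriers are counted from the reactant at its lowest located minimum; the energies at both levels rest on the geometries optimised at B3LYP-D3(BJ)/def2-SVP; the numbers compared are electronic energies in the gas phase. For the hydrogen member the barrier at B3LYP-D3(BJ)/def2-SVP is 40.3 kcal/mol, for the propyl member it is 37.2 kcal/mol: the two lie 3.1 kcal/mol apart, and the propyl member has the lower barrier. At B3LYP-D3(BJ)/def2-TZVP the calculation gives 37.3 kcal/mol for the hydrogen member and 34.4 kcal/mol for the propyl member: the propyl member has the lower barrier, by 2.9 kcal/mol. The hydrogen member's barrier moves by -3.0 kcal/mol from B3LYP-D3(BJ)/def2-SVP to B3LYP-D3(BJ)/def2-TZVP, the propyl member's by -2.8 kcal/mol; the gap, the propyl member's barrier less the hydrogen member's, goes from -3.1 kcal/mol to -2.9 kcal/mol: a move of 0.2 kcal/mol. Across 387 counted pairs of 306 reactions in this class, the same change of level moves a barrier by 3.0 kcal/mol in the median and a pair's gap by 0.4 kcal/mol, sizes without sign; eight of ten gaps move by 0.8 kcal/mol or less; counted over the 267 pairs whose gap is called at B3LYP-D3(BJ)/def2-SVP: the same order at B3LYP-D3(BJ)/def2-TZVP in 244, the other order in none, too close to call in 23; the count takes in this pair too. For a further pair of this class, carry the gap over from B3LYP-D3(BJ)/def2-SVP to B3LYP-D3(BJ)/def2-TZVP unchanged and allow 0.8 kcal/mol, which covers eight cases of ten; a single barrier is another matter: its median move, 3.0 kcal/mol, is at least twice the gap's, 0.4 kcal/mol; none of these numbers says how accurate either level is. With 0.2 kcal/mol, the move of this pair's gap lies within the allowance of 0.8 kcal/mol; the propyl member has the lower barrier at B3LYP-D3(BJ)/def2-SVP and at B3LYP-D3(BJ)/def2-TZVP alike: the order holds.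

How often such an estimate holds was counted on some computed cases of the class; for further cases it may hold less often.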